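`COC(=O)C[N:1]=[N+:7]=[N-:2].CN(C)[CH:6]=[CH2:9]`

The bonds to be made are N1-C6 and N2-C9, and the reaction as drawn is `COC(=O)C[N:1]=[N+:7]=[N-:2].CN(C)[CH:6]=[CH2:9]>>COC(=O)C[N:1]1[N:7]=[N:2][CH2:9][C@@H:6]1N(C)C`. Start with the left-hand partner, the azide `COC(=O)C[N:1]=[N+:7]=[N-:2]`. Its chain of three nitrogens runs N1, N7, N2, and N1 is the one tied to the methylene carbon next to the methyl ester. On the right stands the alkene `[CH2:9]=[CH:6]N(C)C`, with the dimethylamino group on C6 and a methylene end at C9. Nothing leaves in this step, and every atom of both partners stays in the product `COC(=O)CN1N=NC[C@@H]1N(C)C`.

As drawn, from left to right, this step is a 1,3-dipolar cycloaddition of an azide to an alkene.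

The product has a five-membered ring made of the three nitrogens and the two alkene carbons. Read off the drawing, N1 ends up on C6, so C6 carries two nitrogens, the ring one and the dimethylamino one. C9 ends up as a ring methylene tied to N2. On the way, N1-N7 drops to a single bond, and C6-C9 drops to a single bond as well. As drawn, the ester chain stays on N1.

A chemist planning this reaction wants to know how high the climb is, where on the path its top sits, and whether the two new bonds are made as one event or in sequence. Two conventions apply from here on. The setting, unless another is named: electronic energy, B3LYP-D3(BJ)/def2-SVP, the gas phase; a barrier is measured from the complex of the two partners. The charges are IAO charges and the bond orders are of Wiberg's kind, in the IAO basis.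

The atoms to watch are the two ends of each new bond, N2 with C9 and N1 with C6. 25% into the stretch of the path in which the bonds change, the electronic energy at B3LYP-D3(BJ)/def2-SVP in the gas phase stands at 11.6 kcal/mol above the complex of the two partners; N1-C6 is 2.56 Å long (bond order 0.11), N2-C9 is 2.10 Å long (0.35).

Where does the transition state lie? The transition state lies at 32% of the stretch of the path in which the bonds change. How far have the two new bonds come at that point? Early or late is judged here by the bond orders: on average the two forming bonds have come 32% of their way at the transition state (early under 40%, late over 60%), which makes it early; the place on the way, in per cent of the stretch, is a second measure. How high is the top of the climb? The calculation gives a barrier of 12.1 kcal/mol above the complex of the two partners, in electronic energy at B3LYP-D3(BJ)/def2-SVP in the gas phase. Beside it stands a barrier of 17.5 kcal/mol above the complex of the two partners, in electronic energy at ωB97M-V/def2-TZVP//B3LYP-D3(BJ)/def2-SVP in the gas phase.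

Do the two new bonds change together, or one after the other? Along the path N1-C6 lags behind N2-C9. At what place on the stretch does each of them reach the middle of its change? N2-C9 is half changed at 33% of the stretch of the path in which the bonds change, and N1-C6 is half changed at 71% of that stretch.

Now turn to N1 and C6, with N2 and C9 beside them. 74% into the stretch of the path in which the bonds change, the electronic energy at B3LYP-D3(BJ)/def2-SVP in the gas phase stands at 0.1 kcal/mol below the complex of the two partners; N1-C6 is 2.00 Å long (bond order 0.50), N2-C9 is 1.50 Å long (0.95). The point at 74% of that stretch is not the path's end: its energy stands 19.3 kcal/mol above the minimum at the product end of the path. The step has a reaction energy between the minima at the two ends of the path, in electronic energy at B3LYP-D3(BJ)/def2-SVP in the gas phase that comes to -19.4 kcal/mol.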